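Student: Which bonds change in this bromine-bearing ring, and what does each reacting atom bear in the product?

Tutor: Here is the step as drawn: `CO[C:8](=O)[C@:5]1(C)[CH:3]=[CH:7][CH:4]=[C:1]1Br>>CO[C:8](=O)[C@H:3]1[C:5](C)=[C:1](Br)[CH:4]=[CH:7]1`. The step drawn here, read from left to right, is a [1,5]-sigmatropic shift of an acyl group around a cyclopentadiene ring.

Start with what stands on the reacting atoms. The reactant has a ring of five carbons that runs C5, C3, C7, C4, C1 and closes back on C5. C5 is the one saturated ring carbon, and its four single bonds go to a methyl group, to the ester carbon C8, and to its two ring neighbours, C3 and C1. C8 is the carbonyl carbon of a methyl ester, so the whole ester group is attached to the ring through the C8-C5 bond. C3 bears one hydrogen, and C1 bears the bromine. C7 and C4 each bear one hydrogen. The two ring double bonds are C3-C7 and C4-C1, linked through the single bond C7-C4, and C5-C1 is drawn as a single bond. The reactant is drawn with a defined configuration at C5.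

Now the changes. One bond breaks and one forms: C8-C5 breaks, and the new bond C8-C3 forms, so the ester group is attached at the hydrogen-bearing neighbour of C5 and C1 takes on no new group. Four ring bonds change order in the same step. C3-C7 drops to a single bond, and so does C4-C1. C5-C1 rises to a double bond, and so does C7-C4.

What is new in the product is the saturated ring carbon C3, which bears the ester group and its hydrogen and has a defined configuration as drawn, while C5 is now a doubly bonded carbon bearing the methyl group, joined to C1 with its bromine.

In this class one molecule passes through the saddle point; level, geometries and harmonic frequencies: B3LYP-D3(BJ)/def2-SVP; an ideal gas, 298.15 K, 1 atm; barriers count from the reactant at its lowest located minimum. The Gibbs free energy of activation is the electronic barrier plus the changes in zero-point energy and thermal enthalpy, plus the entropy term, which is minus the temperature times the change in entropy. A correction of -1.0 kcal/mol leads from 29.2 kcal/mol in electronic energy to 28.2 kcal/mol in free energy. Four in five of 145 counted reactions of the class show a correction from -1.4 kcal/mol to +0.1 kcal/mol, median -0.6 kcal/mol; here it lies inside that range. For a further reaction of the class: its electronic barrier less 0.6 kcal/mol, margin 0.8 kcal/mol: enough in at least four of five counted reactions. For this reaction the median correction gives 28.6 kcal/mol, the computed barrier 28.2 kcal/mol: a gap of 0.4 kcal/mol, inside the margin.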